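Question: how does the barrier of the step `C[CH:5]([OH:1])[NH:7][C:6](=O)O>>[H]/[N:7]=[CH:5]\C.O=[C:6](O)[OH:1]` move when the structures found at B3LYP-D3(BJ)/def2-SVP are evaluated again at the other two levels?

Answer. Start with the drawn reactant `C[CH:5]([OH:1])[NH:7][C:6](=O)O`. C5 carries a methyl group, a hydrogen, the hydroxyl oxygen O1 and the nitrogen N7. N7 carries one hydrogen and is bonded to C6, the carbon of a carboxyl group with one doubly bonded oxygen and one hydroxyl group. In the products O1 sits on C6, giving `O=[C:6](O)[OH:1]`, and what remains is `[H]/[N:7]=[CH:5]\C`. Four bonds are redrawn. C6-O1 forms. N7-C6 breaks. C5-O1 breaks. C5-N7 rises to a double bond. The hydroxyl group moves as a whole from C5 to C6, and its hydrogen stays on O1. At the saddle point the reacting atoms O1, C5, N7 and C6 form a ring of four atoms.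

The saddle point and the minima on both sides of it were optimised at one level, the one named in the question; each other level is a single point on those structures. How high is the climb, and by how much does it move from level to level? A convention comes in here: unless something else is named, an energy here is an electronic energy at B3LYP-D3(BJ)/def2-SVP in the gas phase, and a barrier is counted from the minimum at the reactant end of the path.

The shifts are taken before the barriers. For the one level, going from B3LYP-D3(BJ)/def2-SVP to M06-2X/def2-TZVP//B3LYP-D3(BJ)/def2-SVP, in electronic energy in the gas phase, raises the barrier, counted from the minimum at the reactant end of the path, by 3.2 kcal/mol. For the other, going from B3LYP-D3(BJ)/def2-SVP to ωB97M-V/def2-TZVP//B3LYP-D3(BJ)/def2-SVP, in electronic energy in the gas phase, moves the barrier, counted from the minimum at the reactant end of the path, by 0.4 kcal/mol, which counts as about the same.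

Now the barriers themselves, in the same order of levels. The calculation gives the following result: keeping the structures of the saddle point and of the minima on both sides as B3LYP-D3(BJ)/def2-SVP gave them, the barrier in electronic energy above the minimum at the reactant end of the path in the gas phase is 68.5 kcal/mol at B3LYP-D3(BJ)/def2-SVP, 71.7 kcal/mol at M06-2X/def2-TZVP and 68.2 kcal/mol at ωB97M-V/def2-TZVP.

What separates the two ends of the path? At the geometry's own level the calculation gives a reaction energy of 3.8 kcal/mol in electronic energy between the minima at the two ends of the path at B3LYP-D3(BJ)/def2-SVP in the gas phase. Next the calculation gives a reaction energy of 6.8 kcal/mol in electronic energy between the minima at the two ends of the path at M06-2X/def2-TZVP//B3LYP-D3(BJ)/def2-SVP in the gas phase. The third value from the calculation is a reaction energy of 6.0 kcal/mol in electronic energy between the minima at the two ends of the path at ωB97M-V/def2-TZVP//B3LYP-D3(BJ)/def2-SVP in the gas phase.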